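`COC(=O)C[C:4]#[CH:6].C[BH:5]C`

The bonds to account for are C4-B5, C6-H5 and B5-H5, in this reaction: `COC(=O)C[C:4]#[CH:6].C[BH:5]C>>COC(=O)C[C:4](=[CH2:6])[B:5](C)C`. The step drawn here, read from left to right, is a hydroboration of an alkyne by a free monomeric borane, boron and hydrogen adding to one side over four centres.

Left side, two molecules. One is the alkyne `[CH:6]#[C:4]CC(=O)OC`, a methyl ester whose chain ends in the triple bond C4-C6. The other is the borane `C[BH:5]C`, dimethylborane, where B5 carries two methyl groups and H5. Right side, one molecule: `C=C(CC(=O)OC)B(C)C`, an alkenylborane with the methyl ester on its chain.

C4-B5 and C6-H5 are the two new bonds, and B5-H5 breaks. H5 passes from B5 to C6. C4-C6 is triple on the left and double on the right.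

C6 is the end of the chain. It has one hydrogen of its own on the left, and with H5 it is a methylene end on the right. C4 is the inner alkyne carbon, and a methylene group joins it to the carbonyl carbon of the ester. On the right, C4 bears B5, that methylene group and the double bond to C6. B5 bears three carbons: the two methyl groups and C4.

The comparison is of electronic energies in the gas phase; reaction energies are differences between the separate, relaxed molecules of the two sides; both levels are run on one set of geometries, from B3LYP-D3(BJ)/def2-SVP. The reaction energy of this step is -55.4 kcal/mol at B3LYP-D3(BJ)/def2-SVP, -51.6 kcal/mol at ωB97M-V/def2-TZVP; that is a shift of +3.8 kcal/mol. Among the 104 steps counted for this class, the median shift is +3.6 kcal/mol and eight of ten fall between +2.8 kcal/mol and +4.4 kcal/mol; among those counted, this step lies inside that span. On a further step of the class, add 3.6 kcal/mol to its reaction energy at B3LYP-D3(BJ)/def2-SVP to estimate the one at ωB97M-V/def2-TZVP, allowing 0.8 kcal/mol, as far as that span reaches from the median; it is the shift's spread that the margin measures: how near either level comes to the true value is another matter. On this step: -55.4 kcal/mol plus 3.6 kcal/mol gives -51.8 kcal/mol; the value computed at ωB97M-V/def2-TZVP is -51.6 kcal/mol; the two values lie 0.2 kcal/mol apart, inside the margin.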